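The groups on the reacting atoms can be read from the labelled reaction as drawn: `[H]/[N:3]=[CH:9]/C=C.C=[C:5](C)[CH2:6][NH2:8]>>[NH:8]=[CH2:6].C=C[CH:9]([NH2:3])[C:5](=C)C`. Sorted by what happens to the bonds, this step stands with steps that start from two molecules, from a public data set, recomputed at one level, in which likewise a carbon-carbon bond forms, a hydrogen-nitrogen bond forms, a carbon-carbon bond breaks, a hydrogen-nitrogen bond breaks, a carbon-nitrogen single bond becomes a double bond and a carbon-nitrogen double bond becomes a single bond. For the class it counts which bonds change and which of them share an atom, nothing else in the molecules; no member has more than 10 non-hydrogen atoms.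

What sits at the reacting atoms of the imine? C9 bears a vinyl group and one hydrogen and is double-bonded to N3. N3 carries one hydrogen of its own, and no carbon group stands on it.

What sits at the reacting atoms of the amine? C5 is an alkene carbon: a terminal methylene is double-bonded to it, and it also bears a methyl group and C6. C6 is a methylene carbon that bears the amino nitrogen N8, and H8 is one of the two hydrogens on N8.

Which bonds change at carbon? C5 is the shared atom here: C6-C5 breaks and C5-C9 forms.

Which bonds change at hydrogen? H8 is the shared atom: N8-H8 breaks and H8-N3 forms.

What becomes of the two carbon-nitrogen bonds? In the same step C6-N8 rises to a double bond and C9-N3 drops to a single bond. At the saddle point the reacting atoms C5, C9, N3, H8, N8 and C6 form a ring of six atoms.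

What is new in the products? One product is methanimine, built on C6 and N8. In the other, C9 bears the amino nitrogen N3 and the alkene carbon C5 beside its vinyl group and its hydrogen.

One level throughout, B3LYP-D3(BJ)/def2-SVP, geometries and harmonic frequencies included; 298.15 K, ideal gases at 1 atm each; in this class two molecules meet at the saddle point; each barrier is taken from the separated molecules. A Gibbs free energy of activation adds to the electronic barrier the changes in zero-point energy, thermal enthalpy and, times minus the temperature, entropy. This step has an electronic barrier of 63.0 kcal/mol; in free energy it stands at 74.2 kcal/mol: a correction of +11.2 kcal/mol. Two molecules become one unit at the saddle point, so free motion turns into vibration: the entropy term alone comes to +13.2 kcal/mol. 91 of this class's steps give a median correction of +10.5 kcal/mol; their middle four fifths span +8.4 kcal/mol to +11.7 kcal/mol; the step told here lies inside that range. A margin of 2.1 kcal/mol around the electronic barrier plus 10.5 kcal/mol took in at least four in five of these steps: keep it for a further step. Tried on this step: 63.0 kcal/mol and 10.5 kcal/mol add up to 73.5 kcal/mol; the calculation gives 74.2 kcal/mol: 0.7 kcal/mol off, inside the margin. For steps of this kind the more reliable ωB97M-V/def2-TZVP puts the electronic barrier about 12 kcal/mol higher than B3LYP-D3(BJ)/def2-SVP does, which would make it about 75 kcal/mol for this step.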